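`COC[C@@:9]1(F)[CH:6]=[CH:8][C:2]1=O`

Notes to self on one four-membered ring. C9 carries the fluorine and the methoxymethyl group, and it is bonded to the carbonyl carbon C2 and to the alkene carbon C6. C8 is the other alkene carbon and sits next to C2. The ring has four atoms. The step as drawn: `COC[C@@:9]1(F)[CH:6]=[CH:8][C:2]1=O>>COC/[C:9](F)=[CH:6]\[CH:8]=[C:2]=O`.

The step drawn here, read from left to right, is an electrocyclic ring opening of a cyclobutenone to a vinylketene.

Comparing the two sides: C2-C9 breaks, C6-C9 rises to a double bond, C8-C6 drops to a single bond, and C2-C8 rises to a double bond. C2 ends up as the middle carbon of the ketene.

The forecaster expected fluorine to rotate outward during the opening, and it reasoned that this path should trim the barrier. The forecaster assumed that the carbonyl should lower the cost of partial bond breaking. It expected a barrier somewhat below that of a plain cyclobutene. The forecaster reasoned that losing the four-membered ring and gaining a conjugated vinylketene framework should be offset by the cost of turning a ketone carbonyl into a ketene. It judged that fluorine on a carbon-carbon double bond would be mildly stabilizing. It assumed that the methoxymethyl group would be a spectator. It concluded that the opening should be close to thermoneutral and slightly uphill.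

Now for the energies. Energies are given in electronic energy at ωB97M-V/def2-TZVP//B3LYP-D3(BJ)/def2-SVP in the gas phase, unless something else is named, and a barrier is counted from the reactant at its lowest located minimum. The calculation gives a barrier of 28.5 kcal/mol in electronic energy above the reactant at its lowest located minimum at ωB97M-V/def2-TZVP//B3LYP-D3(BJ)/def2-SVP in the gas phase. As for the climb, the blind forecast of 28.0 kcal/mol for the barrier in electronic energy above the reactant at its lowest located minimum at ωB97M-V/def2-TZVP//B3LYP-D3(BJ)/def2-SVP in the gas phase came out 0.5 kcal/mol too low, which counts as a hit.

Next, the same saddle point in other kinds of energy. Zero-point energy brings a barrier of 27.1 kcal/mol in electronic energy with zero-point energy above the reactant at its lowest located minimum at ωB97M-V/def2-TZVP//B3LYP-D3(BJ)/def2-SVP in the gas phase. For enthalpy, going from electronic energy to enthalpy at B3LYP-D3(BJ)/def2-SVP in the gas phase lowers the barrier, counted from the reactant at its lowest located minimum, by 1.5 kcal/mol. Free energy comes next, with a barrier of 27.3 kcal/mol in free energy (harmonic, 1 atm) above the reactant at its lowest located minimum at ωB97M-V/def2-TZVP//B3LYP-D3(BJ)/def2-SVP in the gas phase.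

The treatment of low modes after Grimme puts each vibration's entropy between that of a harmonic oscillator and that of a free rotor, closer to the rotor the softer the vibration, while zero-point energy and enthalpy stay harmonic. With that treatment the climb comes out as a barrier of 27.2 kcal/mol in free energy (low modes after Grimme, 1 atm) above the reactant at its lowest located minimum at ωB97M-V/def2-TZVP//B3LYP-D3(BJ)/def2-SVP in the gas phase. Changing the standard state brings a barrier of 27.3 kcal/mol in free energy (harmonic, 1 M) above the reactant at its lowest located minimum at ωB97M-V/def2-TZVP//B3LYP-D3(BJ)/def2-SVP in the gas phase. The low-mode treatment at that standard state brings a barrier of 27.2 kcal/mol in free energy (low modes after Grimme, 1 M) above the reactant at its lowest located minimum at ωB97M-V/def2-TZVP//B3LYP-D3(BJ)/def2-SVP in the gas phase.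

Last, where the step leads. The step ends with a reaction energy of -3.3 kcal/mol in electronic energy between the minima at the two ends of the path at ωB97M-V/def2-TZVP//B3LYP-D3(BJ)/def2-SVP in the gas phase. The same two minima show a reaction energy of -8.5 kcal/mol in electronic energy between the minima at the two ends of the path at B3LYP-D3(BJ)/def2-SVP in the gas phase. The separate molecules show a reaction energy of -2.4 kcal/mol in electronic energy between the separate, relaxed molecules of the two sides at ωB97M-V/def2-TZVP//B3LYP-D3(BJ)/def2-SVP in the gas phase. The blind forecast of 2.0 kcal/mol for the reaction energy in electronic energy between the separate, relaxed molecules of the two sides at ωB97M-V/def2-TZVP//B3LYP-D3(BJ)/def2-SVP in the gas phase came out 4.4 kcal/mol too high.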